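The question: which bonds change in `C1CC1[C:9]([CH:5]=[CH2:1])=[CH2:7].N#C[C:6]#[C:8]C#N>>N#C[C:6]1=[C:8](C#N)[CH2:7][C:9](C2CC2)=[CH:5][CH2:1]1`, and what does the calculation give for the barrier of this step?

C1-C6 and C7-C8 have to be made, and no bond has to be broken. The step drawn here, read from left to right, is a Diels-Alder reaction with an alkyne as the dienophile.

The diene is `[CH2:1]=[CH:5][C:9](=[CH2:7])C1CC1`, a chain of four carbons, C1, C5, C9 and C7, with double bonds C1-C5 and C9-C7 joined through the single bond C5-C9. C1 and C7 are its two methylene ends. C5 carries one hydrogen. C9 carries the only substituent on the chain, a cyclopropyl group, a ring of three carbons that is drawn unchanged on both sides of the arrow. The alkyne is `N#C[C:6]#[C:8]C#N`, with the triple bond C6-C8. C6 and C8 each carry one cyano group, so the molecule is symmetric as drawn. The labels pair C1 with C6 and C7 with C8.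

C1-C6 forms between one methylene end and one alkyne carbon, and C7-C8 forms between the other methylene end and the other alkyne carbon. C1-C5 drops to a single bond, C9-C7 drops to a single bond, and C5-C9 rises to a double bond. C6-C8 drops from a triple bond to a double bond.

The product `N#C[C:6]1=[C:8](C#N)[CH2:7][C:9](C2CC2)=[CH:5][CH2:1]1` has a new ring of six carbons, closed by C1-C6 and C7-C8. The ring holds two double bonds, C6-C8 with its two cyano groups and C5-C9 with its hydrogen and cyclopropyl group, and the methylene groups C1 and C7 separate them.

The geometries come from B3LYP-D3(BJ)/def2-SVP; the barriers, electronic energies in the gas phase, count from the separated molecules. 17.5 kcal/mol at B3LYP/def2-SVP, 8.8 kcal/mol at B3LYP-D3(BJ)/def2-SVP: this step's barrier moves by -8.7 kcal/mol between the two. Over 78 steps of the class, computed alike, that change has a median of -8.5 kcal/mol; its middle eight tenths run from -9.8 kcal/mol to -7.3 kcal/mol: this step lies inside that span. What to allow for on a next step of this class computed alike: 1.3 kcal/mol around the barrier at B3LYP/def2-SVP with the class's median added, as in eight of ten or more of these steps. On this step itself 17.5 kcal/mol with the median added gives 9.0 kcal/mol, 0.2 kcal/mol from the 8.8 kcal/mol at B3LYP-D3(BJ)/def2-SVP: within that allowance; without the median added the miss is 8.7 kcal/mol; this step is one of the 78 steps counted.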